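The problem as it is set: the reaction is `C[C:6](=O)[CH2:2][C:1]1(C)C[NH:4]1>>C[C:6](=O)[NH:4]C[C:1](C)=[CH2:2]`. How high is the barrier, and how long are the three forming and breaking bonds, C6-C2, N4-C1 and N4-C6, at the transition state? On the convention of the answer: energies are given in electronic energy at B3LYP-D3/TZVP in the gas phase, unless something else is named, and a barrier is counted from the reactant as the data set optimised it on its own. The RGD1 data set reports no path followed from this saddle point at a DFT level; it assigned the saddle point to this reaction with a trained classifier; the energies, at B3LYP-D3/TZVP, are the set's own, and the bond orders and charges are ours, at B3LYP-D3(BJ)/def2-SVP on the set's geometries. The data set lists this step in the opposite direction: the side told here as the reactant is the one that it lists as the product, and the barrier told here is counted from the data set's own energies of the saddle point and of that side.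

What has to be known before any number is asked for? The bonds. In the reactant `C[C:6](=O)[CH2:2][C:1]1(C)C[NH:4]1`, N4 sits in a three-membered ring with C1 and a ring methylene carbon. C1 also carries a methyl group and the methylene carbon C2, and C2 is bonded to the carbonyl carbon C6 of an acetyl group. In the product `C[C:6](=O)[NH:4]C[C:1](C)=[CH2:2]`, N4 is bonded to C6, and C1 and C2 share a double bond. So C6-C2 breaks, N4-C1 breaks, N4-C6 forms, and C1-C2 rises to a double bond. The ring methylene carbon keeps its bonds to N4 and to C1 on both sides.

What kind of transition state does that demand? The reacting atoms N4, C1, C2 and C6 make a ring of four atoms, and the acetyl group changes its partner from C2 to N4 within that ring.

What could one say from the structures alone? The forecaster reasoned that a four-atom arrangement is geometrically demanding and should cost a good deal of energy. It thought that opening the three-membered ring would make N4-C1 willing to stretch, and that the methyl group on C1 would support positive character developing there. The forecaster pictured the nitrogen lone pair reaching for the carbonyl carbon, so that N4-C6 would already be fairly short at the transition state. It expected N4-C1 to be only moderately stretched there. The forecaster judged that the four-atom geometry would keep the barrier high, although it expected the product to be lower in energy than the reactant.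

How high is the barrier, then? The calculation gives a barrier in electronic energy at B3LYP-D3/TZVP in the gas phase (above the reactant as the data set optimised it on its own) that comes to 46.6 kcal/mol. On the barrier: the blind forecast of 40.0 kcal/mol for the barrier in electronic energy at B3LYP-D3/TZVP in the gas phase (above the reactant as the data set optimised it on its own) was 6.6 kcal/mol too low.

What is the balance between the two sides? The calculation gives a reaction energy in electronic energy at B3LYP-D3/TZVP in the gas phase (between the molecules of the two sides, each as the data set optimised it on its own) that comes to -28.2 kcal/mol. For the way back it gives a 74.8 kcal/mol reverse barrier in electronic energy at B3LYP-D3/TZVP in the gas phase (above the product as the data set optimised it on its own).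

Where do the atoms stand at the saddle point? The calculated geometry has C6-C2 at 1.82 Å and N4-C1 at 1.82 Å and N4-C6 at 1.60 Å at the transition state. On the breaking ring bond: the forecast of 2.05 Å for N4-C1 was 0.23 Å too long. On the new bond to the carbonyl carbon: the forecast of 1.85 Å for N4-C6 was 0.25 Å too long.

Distances alone do not say how much bonding is left, and a sceptic wants a second kind of evidence. What the words mean has to be fixed beforehand: the bond orders are of Wiberg's kind, in the IAO basis and the charges are IAO charges, at B3LYP-D3(BJ)/def2-SVP on the data set's geometries. At the saddle point the calculation finds a bond order of 0.60 for C6-C2 at the transition state, a bond order of 0.49 for N4-C1 and a bond order of 0.74 for N4-C6. The bond that becomes the double bond shows a bond order of 1.19 for C1-C2. On how far each has changed: C6-C2 has made 38% of its change in bond order, N4-C1 has made 51% of its change in bond order, and N4-C6 has made 61% of its change in bond order. On the acetyl carbon's two partners: at the transition state, C6-C2 is less advanced than N4-C6. Over all three, the three forming and breaking bonds have made 50% of their change in bond order on average at the transition state, and the saddle point is central.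

Does charge build up on the four atoms of the ring? The calculation puts a charge of 0.17 e on C1 at the transition state and a charge of -0.38 e on C2, and it puts a charge of 0.40 e on C6 and a charge of -0.33 e on N4.

In short: a barrier of 46.6 kcal/mol in electronic energy at B3LYP-D3/TZVP in the gas phase (above the reactant as the data set optimised it on its own); C6-C2 at 1.82 Å and N4-C1 at 1.82 Å and N4-C6 at 1.60 Å at the transition state.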